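What does the step `C[c:5]1o[c:2](C)[cH:6][cH:8]1.C[C:1](C1CC1)=[S:9]>>C[C@@:5]12O[C@@:2](C)([CH:6]=[CH:8]1)[S:9][C@@:1]2(C)C1CC1` do to its two molecules, bond by bond? On the left, `C[c:5]1o[c:2](C)[cH:6][cH:8]1` is a dimethylfuran with one methyl group on C5 and another on C2, the two ring carbons that take new bonds, and `C[C:1](C1CC1)=[S:9]` is a thioketone whose thiocarbonyl carbon C1 bears a methyl group and a cyclopropyl group. As drawn, from left to right, this step is a hetero-Diels-Alder reaction of a diene with a thiocarbonyl compound. The furan offers the four-carbon stretch C5, C8, C6, C2 as the diene, and the thioketone offers its carbon-sulfur double bond C1-S9. On the right stands one molecule, `C[C@@:5]12O[C@@:2](C)([CH:6]=[CH:8]1)[S:9][C@@:1]2(C)C1CC1`, a bridged bicycle with C5 and C2 as bridgeheads and three bridges between them: the furan oxygen, the pair C6 and C8, and the pair C1 and S9. Two bonds are new: C5-C1 joins a furan carbon to the thiocarbonyl carbon, and C2-S9 joins the other furan carbon to sulfur. Neither molecule loses an atom, and no bond is gone outright. With the furan drawn with localised double bonds, C5-C8 and C6-C2 each drops to a single bond, and C1-S9 drops to a single bond as well. C8-C6, single in that drawing, rises to a double bond. The product as drawn has three stereocentres, at C5, C2 and C1. For both reaction energies the reactant side's energy is taken off the product side's: a difference between the separate, relaxed molecules of the two sides; geometries, harmonic frequencies and energies are all computed at B3LYP-D3(BJ)/def2-SVP in the gas phase; throughout this class two molecules become one; 298.15 K, every species an ideal gas at 1 atm; the entropy term means minus the temperature times the entropy of the product side less that of the reactant side, so lost entropy shows as a plus. The electronic reaction energy of this step, -4.1 kcal/mol, becomes 13.8 kcal/mol in free energy: the correction amounts to +17.9 kcal/mol. +16.2 kcal/mol is the entropy term by itself: two freely moving molecules have become one, which trades translation and rotation for vibration; zero-point energy and thermal enthalpy make up the other +1.7 kcal/mol of the correction. Taking every class together, over 30,148 computed steps in which two molecules become one, none larger than 28 non-hydrogen atoms, the corrections centre on a median of +18.1 kcal/mol, with four in five between +16.0 kcal/mol and +19.8 kcal/mol; a step of an unknown class can go by the rule by the count of molecules: add 18.1 kcal/mol to its electronic reaction energy, with a margin of 2.1 kcal/mol. That margin comes from the classes counted, most of them cycloadditions, and does not hold for every class: many steps that join two molecules add only about 15 kcal/mol. Within the class, over 160 counted steps, the correction has its median at +17.9 kcal/mol; +16.9 kcal/mol to +18.9 kcal/mol holds four of five; this step lies inside that range. To estimate the reaction energy in free energy of a further step of this class, add 17.9 kcal/mol to its electronic reaction energy and allow a margin of 1.0 kcal/mol (how far that range reaches from its median: at least four in five of the counted steps stay within that margin); it is the correction's spread that the margin measures: how accurate the reaction energy is at this level is another matter. For this step the estimate by the count of molecules is 14.0 kcal/mol, the computed value 13.8 kcal/mol: 0.2 kcal/mol away, inside the count's margin of 2.1 kcal/mol. The class's rule on this step: -4.1 kcal/mol plus 17.9 kcal/mol gives 13.8 kcal/mol, which is the computed value to the tenth; on this step the class's rule is the closer of the two.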